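`C[N:7]1[C:9](=[O:3])[C:8](=O)[C:1](Cl)=[C:2]1c1ccc([N+](=O)[O-])cc1>>C/[N:7]=[C:2](\c1ccc([N+](=O)[O-])cc1)[C:1](Cl)=[C:8]=O.[C-:9]#[O+:3]`

`C[N:7]1[C:9](=[O:3])[C:8](=O)[C:1](Cl)=[C:2]1c1c(F)c(F)c(F)c(F)c1F>>C/[N:7]=[C:2](\c1c(F)c(F)c(F)c(F)c1F)[C:1](Cl)=[C:8]=O.[C-:9]#[O+:3]`

One class holds both reactions shown: taken from left to right as drawn, either one is a loss of carbon monoxide from a pyrrole-2,3-dione to an imidoylketene.

The one change between the two structures is the group on C2: a 4-nitrophenyl group in the 4-nitrophenyl member, a pentafluorophenyl group in the pentafluorophenyl member. On the left-hand side of each reaction stands a single molecule, a five-membered ring of one nitrogen and four carbons. Taken round the ring, its atoms are N7, which bears a methyl group; C9, doubly bonded to O3; C8, doubly bonded to an oxygen of its own; C1, which bears chlorine; and C2, bonded to N7 and, by a double bond, to C1. On the right-hand side stand two molecules. One is carbon monoxide, made up of C9 and O3. The other is an open chain that runs from N7 through C2 and C1 to C8 and the oxygen of C8. In both reactions, N7-C9 breaks and C9-C8 breaks, and the ring is gone. N7-C2 rises to a double bond. C8-C1 rises to a double bond. C1-C2 drops to a single bond. C9-O3, double on the left-hand side, is triple on the right-hand side. The changed group sits directly on C2 on both sides, and C2 is itself an atom whose bonds change. The two bonds that break lie further off: N7-C9 starts at N7, a neighbour of C2.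

Neither kind of energy has structures of its own: structures and harmonic frequencies are those of B3LYP-D3(BJ)/def2-SVP; right-hand side less left-hand side, taken between the separate, relaxed molecules of the two sides: that is either member's reaction energy; lower means further towards the negative; at 1.0 kcal/mol or less apart, two reaction energies are too close to call; the four reaction energies are computed at B3LYP-D3(BJ)/def2-SVP for the gas phase; free energy is meant at 298.15 K, with each molecule as an ideal gas at 1 atm; where one molecule becomes two, vibration is traded for the free motion of a further molecule, and the entropy so gained puts the reaction energy in free energy below the electronic one. In electronic energy the reaction energy of the 4-nitrophenyl member is 46.2 kcal/mol and that of the pentafluorophenyl member 43.8 kcal/mol; the difference comes to 2.4 kcal/mol, and the lower value belongs to the pentafluorophenyl member. In free energy the 4-nitrophenyl member shows a reaction energy of 29.5 kcal/mol, the pentafluorophenyl member one of 27.1 kcal/mol, so that the pentafluorophenyl member lies 2.4 kcal/mol lower. The pentafluorophenyl member's reaction energy less the 4-nitrophenyl member's equals the energy of an exchange on paper, in which the pentafluorophenyl member's reaction runs forwards and the 4-nitrophenyl member's backwards. The shifts from electronic energy to free energy are -16.7 kcal/mol (the 4-nitrophenyl member) and -16.7 kcal/mol (the pentafluorophenyl member): the difference stays at -2.4 kcal/mol, the same to the tenth. For this class the count runs over 202 pairs, which draw on 139 reactions: signs aside, the median is 16.5 kcal/mol for a reaction energy's shift and 0.4 kcal/mol for a difference's change, and 0.8 kcal/mol bounds the change in eight pairs out of ten; of 150 pairs with a lower member in electronic energy, that member is still the lower in free energy in 144, the other one in none, and the call is too close in 6; this pair was itself counted. Given a further pair from this class, carry the difference in electronic energy over unchanged; eight times out of ten the difference in free energy lies within 0.8 kcal/mol of that; of the 150 ranked pairs the ranking survives in 144; single reaction energies are shifted at least twice as much, 16.5 kcal/mol against 0.4 kcal/mol in the median; the accuracy of the harmonic treatment is not what these counts test. In this pair the difference is the same to the tenth at both settings, within the rule's 0.8 kcal/mol; in electronic energy as in free energy, the lower reaction energy belongs to the pentafluorophenyl member.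

How often such an estimate holds was counted on some computed cases of the class; for further cases it may hold less often.

B3LYP-D3(BJ)/def2-SVP puts the electronic reaction energies too high: on the same geometries ωB97M-V/def2-TZVP gives +34.9 kcal/mol for the 4-nitrophenyl member and +33.5 kcal/mol for the pentafluorophenyl member.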